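The starting material `c1cnccn1` is a six-membered ring with two nitrogens set opposite each other and four carbons that each carry one hydrogen. With labels it is `c1c[n:1][cH:5]cn1`. C5 is a ring carbon bonded directly to the ring nitrogen N1, and H5 is the hydrogen on C5. N1 carries no hydrogen at the start. In the product `C1=C[NH:1][C+:5]=C[N-]1` the former H5 stands on N1, C5 is drawn with a positive charge and no hydrogen, and the nitrogen across the ring is drawn with a negative charge. Two bonds are involved: C5-H5 breaks and N1-H5 forms. N1, C5 and H5 make up a ring of three atoms at the transition state.

What would one expect from the drawings alone? The forecaster reasoned that the hydrogen must bridge two neighbouring ring atoms in a tight three-centre arrangement, so that the barrier should be high. It expected the product to lie well above the reactant in energy, and it reasoned that the transition state should therefore look like the product. The forecaster thought that the hydrogen would have to leave the carbon before the lone pair on nitrogen could take it up. It pictured no intermediate on the way, so it expected a single pass over one transition state.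

Now to the path itself, with two conventions stated beforehand. For the energies, barriers are counted from the minimum at the reactant end of the path; unless something else is named they are given in electronic energy, in the gas phase, at B3LYP-D3(BJ)/def2-SVP. For the bonds, the bond orders are of Wiberg's kind, in the IAO basis.

The place to look at the start of the stretch is H5 and its distances to its two neighbours. The calculation finds that 4% into the stretch of the path in which the bonds change, the electronic energy at B3LYP-D3(BJ)/def2-SVP in the gas phase stands at 57.8 kcal/mol above the minimum at the reactant end of the path; N1-H5 is 1.49 Å long (bond order 0.05), C5-H5 is 1.16 Å long (0.86).

How high does the path go from there? At its top the calculation gives an 89.8 kcal/mol barrier in electronic energy above the minimum at the reactant end of the path at B3LYP-D3(BJ)/def2-SVP in the gas phase. A single-point check on the same geometry gives a 90.0 kcal/mol barrier in electronic energy above the minimum at the reactant end of the path at ωB97M-V/def2-TZVP//B3LYP-D3(BJ)/def2-SVP in the gas phase. On the height, the blind forecast of 72.0 kcal/mol for the barrier in electronic energy above the minimum at the reactant end of the path at B3LYP-D3(BJ)/def2-SVP in the gas phase came out 17.8 kcal/mol too low.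

Where on the stretch does that top sit? According to the calculation, the transition state lies at 54% of the stretch of the path in which the bonds change. On the position, the blind forecast that the transition state would be late does not hold: judged by how far the bond changes have come, the transition state is central.

The next thing to ask is how the two bonds to H5 share the stretch. The calculation shows that C5-H5 reaches half of its change at 47% of the stretch of the path in which the bonds change, and that N1-H5 reaches half of its change at 53% of that stretch. On the sequence, the blind forecast that C5-H5 would change before N1-H5 along the path has the numbers leaning in its favour: they put C5-H5 ahead, though not by enough on every measure for a firm call.

What remains is the far end of the stretch, where H5 is again the atom to watch, along with the energy that the molecule still holds there. The calculation finds that 100% into the stretch of the path in which the bonds change, the electronic energy at B3LYP-D3(BJ)/def2-SVP in the gas phase stands at 68.9 kcal/mol above the minimum at the reactant end of the path; N1-H5 is 1.03 Å long (bond order 0.82), C5-H5 is 1.66 Å long (0.04).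

As to the shape of the path as a whole, the blind forecast that the path would run in one stage holds: the path runs in one stage.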